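Notes to self on one forecast against its calculation. What the forecaster could see: the two drawn reactants, `[NH:6]=[CH2:5]` and `N[CH2:1][CH2:7][OH:8]`, the two drawn products, `[O:8]=[CH2:7]` and `N[CH2:1][CH2:5][NH2:6]`, the list of bonds that change, and the method and medium. What it could not see: any energy, any distance, any bond order from the calculation.

Reading the drawings myself. C1-C5 forms and H8-N6 forms. C7-C1 breaks and O8-H8 breaks. C7-O8 rises to a double bond, and C5-N6 drops to a single bond. The reacting atoms C1, C5, N6, H8, O8 and C7 form a ring of six at the transition state.

Now the forecaster's reasoning. The forecaster pictured a group transfer in which all six atoms change their bonding in one ring. It reasoned that the carbon-oxygen double bond made should be stronger than the carbon-nitrogen double bond given up, so that the products should lie a little below the reactants. The forecaster judged that stretching a plain carbon-carbon single bond would be the costly part. It thought that the amino group on the migrating carbon would give that carbon scant support. The forecaster held that the unsubstituted imine carbon would be a willing partner, and that the gas phase would offer no help. On the barrier it therefore expected a high value.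

For the geometry, the forecaster argued that a nearly thermoneutral step with tightly coupled bond changes should leave the hydrogen about equally shared between oxygen and nitrogen. It expected both bonds to that hydrogen to be stretched beyond their normal lengths. The forecaster concluded that the transition state would be central.

Next, the geometry of the saddle point. The calculation gives 2.40 Å for C1-C5 and 1.08 Å for H8-N6 and 2.10 Å for C7-C1 and 1.52 Å for O8-H8 at the transition state. For what comes next, the charges are IAO charges and the bond orders are of Wiberg's kind, in the IAO basis, at B3LYP-D3(BJ)/def2-SVP on the data set's geometries. At the hydrogen the calculation gives H8-N6 with a bond order of 0.69 at the transition state and O8-H8 with a bond order of 0.20. On the carbon side it gives C1-C5 with a bond order of 0.30 and C7-C1 with a bond order of 0.48. On how far the two carbon-carbon bonds have come: C1-C5 has made 30% of its change in bond order, and C7-C1 has made 52% of its change in bond order. Over all four, the four forming and breaking bonds have made 58% of their change in bond order on average.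

Then the energies. A note on convention: what follows is electronic energy at B3LYP-D3/TZVP in the gas phase wherever nothing else is named, with each barrier counted from the separate reactants, each as the data set optimised it on its own. The energies are the RGD1 data set's own, at B3LYP-D3/TZVP; the set assigned the saddle point to this reaction with a trained classifier and reports no path followed from it at a DFT level; bond orders and charges are ours, at B3LYP-D3(BJ)/def2-SVP on the data set's geometries. The calculation gives a barrier of 56.5 kcal/mol in electronic energy at B3LYP-D3/TZVP in the gas phase (above the separate reactants, each as the data set optimised it on its own). For the balance of the two sides it gives a reaction energy of -3.7 kcal/mol in electronic energy at B3LYP-D3/TZVP in the gas phase (between the molecules of the two sides, each as the data set optimised it on its own). For the way back it gives a reverse barrier of 60.2 kcal/mol in electronic energy at B3LYP-D3/TZVP in the gas phase (above the separate products, each as the data set optimised it on its own).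

Verdicts, item by item. On the height of the climb: the blind forecast of 44.0 kcal/mol for the barrier in electronic energy at B3LYP-D3/TZVP in the gas phase (above the separate reactants, each as the data set optimised it on its own) came out 12.5 kcal/mol too low. On the bond from the hydrogen to nitrogen: the blind forecast of 1.22 Å for H8-N6 at the transition state came out 0.14 Å too long, which counts as a hit. On the bond from the hydrogen to oxygen: the forecast of 1.24 Å for O8-H8 came out 0.28 Å too short. On the look of the saddle point: the blind forecast that the transition state would be central holds: this is a central transition state. A second calculation, at the more reliable ωB97M-V/def2-TZVP//B3LYP-D3(BJ)/def2-SVP and with each molecule at its lowest located minimum, gives this step a forward barrier of 66.8 kcal/mol.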